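The starting molecule is `CS[C:1](=[S:11])[O:5][C:6](C)([CH3:7])[CH2:10]COC(C)=O`. The carbon C6 carries the oxygen O5, two methyl groups and a chain. O5 links C6 to C1, and C1 bears a methylthio group and a double bond to the sulfur S11. The chain begins at the methylene carbon C10 and runs through a second methylene carbon to the oxygen of an acetate ester.

Which carbons next to C6 carry hydrogen? All three do: the two methyl carbons and C10. That gives two kinds of hydrogen and two paths to S11. On either path the reacting atoms form a ring of six atoms: S11, C1, O5, C6, the carbon that gives up the hydrogen, and the hydrogen itself.

What does each path change? The methylene hydrogen path is drawn as `CS[C:1](=[S:11])[O:5][C:6](C)(C)[CH2:10]COC(C)=O>>CS[C:1]([SH:11])=[O:5].CC(=O)OC[CH:10]=[C:6](C)C`. There H10-S11 forms, H10-C10 and C6-O5 break, and C10-C6 rises to a double bond. The methyl hydrogen path is drawn as `CS[C:1](=[S:11])[O:5][C:6](C)(CCOC(C)=O)[CH3:7]>>CS[C:1]([SH:11])=[O:5].CC(=O)OCC[C:6](C)=[CH2:7]`. There H7-S11 forms, H7-C7 and C6-O5 break, and C7-C6 rises to a double bond. On both, O5-C1 rises to a double bond and C1-S11 drops to a single bond. The sulfur fragment `CSC(=O)S` is common to the two paths. The alkenes differ: `CC(=O)OCC=C(C)C` has three carbon substituents on its double bond, and `C=C(C)CCOC(C)=O` has two.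

How would the structures alone rank the two barriers? The forecaster reasoned that alkyl groups on the developing double bond should stabilise the transition state. The forecaster expected the ester oxygen to make the hydrogens on C10 slightly more acidic and easier for sulfur to take. Against this, the chain on C10 would have to eclipse a methyl group on C6. The forecaster judged that the preference for the more substituted alkene would outweigh that cost. The forecaster expected that the methylene hydrogen path would have the lower barrier by a small margin.

The setting, unless another is named: electronic energy, ωB97M-V/def2-TZVP//B3LYP-D3(BJ)/def2-SVP, the gas phase, with a barrier measured from the reactant at its lowest located minimum. The blind forecast that the methylene hydrogen path would have the lower barrier does not hold: the barrier in electronic energy above the reactant at its lowest located minimum at ωB97M-V/def2-TZVP//B3LYP-D3(BJ)/def2-SVP in the gas phase on the methylene hydrogen path, 33.5 kcal/mol, is higher than that on the methyl hydrogen path, 32.4 kcal/mol. As for the margin, the blind forecast of 1.5 kcal/mol for the gap by which the methylene hydrogen path would lie below the other, both barriers taken in electronic energy above the reactant at its lowest located minimum at ωB97M-V/def2-TZVP//B3LYP-D3(BJ)/def2-SVP in the gas phase, came out 2.6 kcal/mol too large. In the calculation, the barrier in electronic energy above the reactant at its lowest located minimum at ωB97M-V/def2-TZVP//B3LYP-D3(BJ)/def2-SVP in the gas phase of the methylene hydrogen path lies 1.1 kcal/mol above that of the methyl hydrogen path. The methyl hydrogen path is favoured over the methylene hydrogen path, of the paths computed.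

What do the two product sides come to? The reaction energy in electronic energy between the separate, relaxed molecules of the two sides at ωB97M-V/def2-TZVP//B3LYP-D3(BJ)/def2-SVP in the gas phase on the methyl hydrogen path, 12.8 kcal/mol, and that on the methylene hydrogen path, 12.7 kcal/mol, are about the same.

What does each saddle point look like, and how far have its bonds moved? By bond order is meant the Wiberg bond order in the IAO basis, at B3LYP-D3(BJ)/def2-SVP. The transition state is central in both paths. The methyl hydrogen path has 1.98 Å for H7-S11 and 1.18 Å for H7-C7 and 2.20 Å for C6-O5 at the transition state of the methyl hydrogen path. In bond order, H7-S11 stands at 23% of its change in bond order, H7-C7 stands at 29% of its change in bond order and C6-O5 stands at 73% of its change in bond order. At the transition state of the methyl hydrogen path, C6-O5 is further along than H7-S11, and C6-O5 is further along than H7-C7 at the transition state of the methyl hydrogen path.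

The methylene hydrogen path has 1.91 Å for H10-S11 and 1.20 Å for H10-C10 and 2.32 Å for C6-O5 at the transition state of the methylene hydrogen path. In bond order, H10-S11 stands at 28% of its change in bond order, H10-C10 stands at 34% of its change in bond order and C6-O5 stands at 81% of its change in bond order. At the transition state of the methylene hydrogen path, C6-O5 is further along than H10-S11, and at the transition state of the methylene hydrogen path, H10-C10 is less advanced than C6-O5.

Now C6-O5 alone, path beside path. The share of its change in bond order that C6-O5 has made at the transition state of the methyl hydrogen path, 73%, is smaller than that at the transition state of the methylene hydrogen path, 81%. C6-O5 at the transition state of the methylene hydrogen path, 2.32 Å, is longer than that bond at the transition state of the methyl hydrogen path, 2.20 Å.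

Does the C6-O5 distance at the transition state go along with the barrier here?

In this pair the lower barrier in electronic energy above the reactant at its lowest located minimum at ωB97M-V/def2-TZVP//B3LYP-D3(BJ)/def2-SVP in the gas phase goes with the shorter C6-O5 distance at the transition state.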